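Start with the drawing: `CO/[CH:8]=[CH:9]/[CH:1]=[CH2:3].O=C[C:2](Cl)=[CH2:4]>>CO[C@@H:8]1[CH:9]=[CH:1][CH2:3][CH2:4][C@:2]1(Cl)C=O`. The dienophile `[CH2:4]=[C:2](Cl)C=O` carries a chlorine and a formyl group on C2, while C4 is a bare methylene end. The diene `[CH2:3]=[CH:1]/[CH:9]=[CH:8]/OC` has a methoxy group on C8. The other diene, `[CH2:3]=[CH:1]/[CH:9]=[CH:8]/C`, has a methyl group on that same carbon, and nothing else differs between the two reactions. As drawn, C3-C4 and C8-C2 form, C4-C2, C1-C3 and C8-C9 drop to single bonds, and C1-C9 rises to a double bond. The one change therefore sits directly on an atom that gains a bond, with C8 joining C2 as the ring of six closes.

The forecaster reasoned that methoxy on the diene end would act as a strong donor. That group should lift the diene's highest occupied orbital toward the electron-poor dienophile. A methyl group would give only a weak boost of that kind. The forecaster argued that the extra size of methoxy near C2 would cancel part of the gain. Repulsion from the oxygen lone pairs should cancel a little more. The forecaster concluded that the methoxy member would have the lower barrier by a clear gap.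

Unless something else is named, barriers are counted from the separated molecules and given in electronic energy, in the gas phase, at ωB97M-V/def2-TZVP//B3LYP-D3(BJ)/def2-SVP. The blind forecast that the methoxy member would have the lower barrier holds: the barrier in electronic energy above the separated molecules at ωB97M-V/def2-TZVP//B3LYP-D3(BJ)/def2-SVP in the gas phase for the methyl member, 13.9 kcal/mol, is higher than that for the methoxy member, 12.7 kcal/mol. On the size of the gap, the blind forecast of 3.0 kcal/mol for the gap by which the methoxy member would lie below the other, both barriers taken in electronic energy above the separated molecules at ωB97M-V/def2-TZVP//B3LYP-D3(BJ)/def2-SVP in the gas phase, came out 1.8 kcal/mol too large, which counts as a hit. Going from the methyl group to the methoxy group on C8, the barrier in electronic energy above the separated molecules at ωB97M-V/def2-TZVP//B3LYP-D3(BJ)/def2-SVP in the gas phase of the methoxy member lies 1.2 kcal/mol below that of the methyl member.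

Now the transition states themselves, both endo and with the formyl group s-cis to the reacting C4-C2 double bond. The bond to ask about next is C8-C2, which closes on the carbon bearing the changed group. In the optimised structures, C8-C2 at the transition state of the methyl member, 2.72 Å, is shorter than that bond at the transition state of the methoxy member, 2.81 Å. The second forming bond, and how far each bond has come, need a yardstick: bond orders are Wiberg bond orders in the IAO basis, at B3LYP-D3(BJ)/def2-SVP. The two members are about the same in the C3-C4 distance, the share of its change in bond order that C3-C4 has made and the share of its change in bond order that C8-C2 has made, all at the transition state. Within each member, at the transition state of the methyl member, C8-C2 is less advanced than C3-C4, and C3-C4 is further along than C8-C2 at the transition state of the methoxy member. For the position along the path, the transition state is early in both members.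

At the product end of the step, the reaction energy in electronic energy between the separate, relaxed molecules of the two sides at ωB97M-V/def2-TZVP//B3LYP-D3(BJ)/def2-SVP in the gas phase for the methyl member, -46.3 kcal/mol, is lower than that for the methoxy member, -43.4 kcal/mol.

Which way does the C8-C2 distance go with the barrier in this pair?

In this pair the lower barrier in electronic energy above the separated molecules at ωB97M-V/def2-TZVP//B3LYP-D3(BJ)/def2-SVP in the gas phase goes with the longer C8-C2 distance at the transition state.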